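Trust nothing that cannot be read off the atoms. At the reactant end of the path stand two separate molecules, `C=CC[N+](=C)[O-]` and `C=CC1CCC1`. Labelled, the step as drawn runs `C=CC[N+:9](=[CH2:3])[O-:8].C1CC([CH:6]=[CH2:7])C1>>C=CC[N:9]1[CH2:3][C@H:6](C2CCC2)[CH2:7][O:8]1`.

As drawn, from left to right, this step is a 1,3-dipolar cycloaddition of a nitrone to an alkene.

Check the drawing atom by atom. In the first molecule N9 is drawn with a plus sign and O8 with a minus sign. N9 has three neighbours: C3 through a double bond, O8 through a single bond, and a three-carbon chain that ends in its own carbon-carbon double bond. C3 is a methylene end. In the second molecule C6 and C7 share the double bond; C6 bears the cyclobutyl group, and C7 is a methylene end.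

Now compare the two sides. Two bonds form, C3-C6 and O8-C7. C3-N9 drops to a single bond, and C6-C7 drops to a single bond. Drawn on the right is a five-membered ring, closed through N9, C3, C6, C7 and O8, with the cyclobutyl group still on C6. The double bond of the three-carbon chain stands on both sides of the arrow. The path followed here is the endo one, with cyclobutyl as the reference group.

So much is drawing; the questions of height and position go to the calculation. For what comes, unless the sentence names something else, read every energy as electronic energy at B3LYP-D3(BJ)/def2-SVP in the gas phase and every barrier as measured from the complex of the two partners. As for the bonds, by bond order is meant the Wiberg bond order in the IAO basis.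

Where, then, do C3 and C6 stand, and O8 and C7, near the start? At 2% of the stretch of the path in which the bonds change, the electronic energy at B3LYP-D3(BJ)/def2-SVP in the gas phase is 3.5 kcal/mol above the complex of the two partners, with C3-C6 at 2.73 Å (bond order 0.06), O8-C7 at 2.55 Å (0.07).

Where, on this stretch, does the transition state lie? The transition state is reached at 49% of the stretch of the path in which the bonds change.

How high is it, at each of the two levels? The calculation puts a barrier that comes to 12.5 kcal/mol above the complex of the two partners, in electronic energy at B3LYP-D3(BJ)/def2-SVP in the gas phase. Beside that stands a barrier that comes to 16.2 kcal/mol above the complex of the two partners, in electronic energy at ωB97M-V/def2-TZVP//B3LYP-D3(BJ)/def2-SVP in the gas phase.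

And how far have the two forming bonds, C3-C6 and O8-C7, changed at that saddle point? At the transition state the two forming bonds stand, on average, at 39% of their change in bond order; under 40% counts as early and over 60% as late, so it is early; the per cent of the stretch measures something else, the place on the way. The path runs in one stage.

Past the barrier, what separates C3 from C6, and O8 from C7, near the close of the stretch? At 99% of the stretch of the path in which the bonds change, the electronic energy at B3LYP-D3(BJ)/def2-SVP in the gas phase is 18.0 kcal/mol below the complex of the two partners, with C3-C6 at 1.61 Å (bond order 0.94), O8-C7 at 1.58 Å (0.88).

From the point at 99% of that stretch the energy has 7.5 kcal/mol yet to fall to the minimum at the product end of the path. The step comes out with a reaction energy that comes to -25.5 kcal/mol between the minima at the two ends of the path, in electronic energy at B3LYP-D3(BJ)/def2-SVP in the gas phase.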